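`CO[C:2]1=[CH:4][C@@H:1]2[C:10](=O)[O:6][C@H:7]1[C:5](C(F)(F)F)=[C:11]2C>>CO[c:2]1[cH:4][cH:1][c:11](C)[c:5](C(F)(F)F)[cH:7]1.O=[C:10]=[O:6]`

`C[C:11]1=[C:5](C(F)(F)F)[C@H:7]2[C:2](C(F)(F)F)=[CH:4][C@@H:1]1[C:10](=O)[O:6]2>>O=[C:10]=[O:6].C[c:11]1[cH:1][cH:4][c:2](C(F)(F)F)[cH:7][c:5]1C(F)(F)F`

The pair shown is made of two reactions of a single class: from left to right as drawn, a retro-Diels-Alder loss of carbon dioxide from the bicyclic adduct of a 2-pyrone and an alkyne each time.

Same in both reactions: the left-hand side is one bicyclic molecule, a six-membered carbon ring C1, C4, C2, C7, C5, C11 with a two-atom bridge from C1 to C7 through the carbonyl carbon C10 and the ring oxygen O6. C5 bears a trifluoromethyl group and C11 a methyl group, in the methoxy member and in the trifluoromethyl member alike. The right-hand side is two molecules each time: carbon dioxide, made of C10 and O6 with the carbonyl oxygen, and a benzene ring built on those six carbons.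

Bonds gone: C1-C10 and C7-O6 break. Nothing new forms between atoms that were unbonded on the left. O6-C10, a single bond on the left, rises to a double bond in carbon dioxide. In the ring, C1-C4, C1-C11, C2-C7 and C7-C5 gain double-bond character, and C4-C2 and C11-C5, drawn double on the left, become ring bonds of the benzene ring.

The one change is the group on C2: methoxy in the methoxy member, trifluoromethyl in the trifluoromethyl member. On the left C2 carries neither broken bond; it sits next to C7, one end of C7-O6, and two bonds from C1, one end of C1-C10. On the right the group is on C2, a ring carbon of the benzene product, beside C7 and across the ring from C11.

Reaction energies are ranked with their signs, the more negative being the lower, and not ranked at 1.0 kcal/mol or less apart; the same structures, those optimised in the gas phase, are used in both media; what is compared throughout is the electronic reaction energy at B3LYP-D3(BJ)/def2-SVP; both reaction energies are defined alike: the difference between the separate, relaxed molecules of the two sides, with the left-hand side subtracted.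

The methoxy member has a reaction energy of -44.2 kcal/mol in the gas phase, the trifluoromethyl member one of -46.3 kcal/mol; the two differ by 2.1 kcal/mol, with the trifluoromethyl member the lower.

In a conductor-like polarizable continuum model of acetonitrile the reaction energy of the methoxy member is -41.1 kcal/mol and that of the trifluoromethyl member -42.9 kcal/mol; the two differ by 1.8 kcal/mol, with the trifluoromethyl member the lower.

On paper, the trifluoromethyl member's reaction forwards and the methoxy member's backwards add up to an exchange, whose energy is the trifluoromethyl member's reaction energy less the methoxy member's.

The methoxy member's reaction energy shifts by +3.1 kcal/mol between the gas phase and the conductor-like model of acetonitrile; the trifluoromethyl member's shifts by +3.4 kcal/mol; with its sign, the difference is -2.1 kcal/mol before and -1.8 kcal/mol after the change, 0.3 kcal/mol apart.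

In this class, where 326 pairs of 245 reactions are counted, signs aside, the median is 3.1 kcal/mol for a reaction energy's shift and 0.3 kcal/mol for a difference's change, and 0.5 kcal/mol bounds the change in eight pairs out of ten; of 247 pairs with a lower member in the gas phase, that member is still the lower in the conductor-like model of acetonitrile in 234, the other one in none, and the call is too close in 13; this pair was itself counted.

In the case of one more pair from this class, the difference in the gas phase serves as the estimate in the conductor-like model of acetonitrile, to within 0.5 kcal/mol eight times out of ten; the ranking is kept in 234 of 247 ranked pairs; single reaction energies are shifted at least twice as much, 3.1 kcal/mol against 0.3 kcal/mol in the median; the 0.5 kcal/mol reflects how the differences scatter, not how accurate the continuum model is.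

The rule, applied to this pair, misses by 0.3 kcal/mol, within the 0.5 kcal/mol allowed; the trifluoromethyl member stays the lower member, in the gas phase and in the conductor-like model of acetonitrile.

How often such an estimate holds was counted on some computed cases of the class; for further cases it may hold less often.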